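`Fc1cc(F)cc(C[N+:1]([B-:2](F)(F)[CH2:7][CH:9]=[CH2:3])=[CH2:5])c1`

Start with the ring of six atoms in which the bonds change, and trace it with your finger: N1, B2, C7, C9, C3, C5, and back to N1. Here is the step as drawn, and you can check that ring against it: `Fc1cc(F)cc(C[N+:1]([B-:2](F)(F)[CH2:7][CH:9]=[CH2:3])=[CH2:5])c1>>Fc1cc(F)cc(C[N:1]([B:2](F)F)[CH2:5][CH2:3][CH:9]=[CH2:7])c1`.

The step drawn here, read from left to right, is a transfer of the allyl group from boron to the imine carbon within the adduct of an allylborane with an imine, over a ring of six, giving an aminoborane.

Read the left side with me. N1 carries the difluorobenzyl group, is bonded to B2, and is joined to C5 by a double bond. N1 bears the formal positive charge. B2 has four bonds, to two fluorines, to N1 and to C7, and it bears the formal negative charge. From C7 the chain runs to C9, and C9 is double-bonded to C3, a terminal methylene.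

Now read the right side. C5 is bonded to N1 and to C3, C3 is bonded to C9, and C9 is double-bonded to C7, which is now the terminal methylene. B2 keeps its two fluorines and its bond to N1, and both formal charges are gone. You can name the changes yourself: C3-C5 forms and C7-B2 breaks. C9-C7 rises to a double bond, C3-C9 drops to a single bond, and N1-C5 drops to a single bond.

Two conventions come next. Unless something else is named, an energy here is an electronic energy at B3LYP-D3(BJ)/def2-SVP in the gas phase and a barrier is counted from the minimum at the reactant end of the path. Likewise, the charges are IAO charges and the bond orders are of Wiberg's kind, in the IAO basis.

Now walk the path from the reactant end, with your eye on C3 and C5, and on C7 and B2. 1% into the stretch of the path in which the bonds change, the electronic energy at B3LYP-D3(BJ)/def2-SVP in the gas phase stands at 1.2 kcal/mol above the minimum at the reactant end of the path; C3-C5 is 2.72 Å long (bond order 0.10), C7-B2 is 1.67 Å long (0.80).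

Where on the path does the transition state lie? The transition state is reached at 39% of the stretch of the path in which the bonds change. At that saddle point the ring of six is a chair.

How high does the saddle point stand? The calculation gives a barrier that comes to 4.9 kcal/mol above the minimum at the reactant end of the path, in electronic energy at B3LYP-D3(BJ)/def2-SVP in the gas phase. Beside it stands a barrier that comes to 7.6 kcal/mol above the minimum at the reactant end of the path, in electronic energy at ωB97M-V/def2-TZVP//B3LYP-D3(BJ)/def2-SVP in the gas phase.

How far have the forming and breaking bonds come there? At the transition state the two forming and breaking bonds stand, on average, at 35% of their change in bond order; under 40% counts as early and over 60% as late, so it is early; the per cent of the stretch measures something else, the place on the way. Along the whole way, the path has a single stage.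

Now look once more at C3 and C5, and at C7 and B2. 99% into the stretch of the path in which the bonds change, the electronic energy at B3LYP-D3(BJ)/def2-SVP in the gas phase stands at 18.7 kcal/mol below the minimum at the reactant end of the path; C3-C5 is 1.56 Å long (bond order 0.96), C7-B2 is 2.56 Å long (0.07). From the point at 99% of that stretch the energy has 6.4 kcal/mol yet to fall to the minimum at the product end of the path. The step as a whole has a -25.1 kcal/mol reaction energy between the minima at the two ends of the path, in electronic energy at B3LYP-D3(BJ)/def2-SVP in the gas phase.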